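Notes to self on one ring closure, forecast against calculation. What the forecaster could see: the two drawn structures, the list of changing bonds, the method and the medium. What it could not see: any length, bond order, charge or energy.

The structures. The reactant is `N[C:1]([N:9]=[C:4]=[O:8])=[CH2:7]`, the product `N[C:1]1=[N+:9]=[C-:4][O:8][CH2:7]1`. C1 carries an amino group, the methylene carbon C7 and N9. N9 is bonded to C4, and C4 to O8. The one bond that forms is C7-O8, so a ring closes out of C1, N9, C4, O8 and C7. As drawn, no bond breaks. The product drawing puts a formal positive charge on N9 and a formal negative charge on C4.

Now the forecast, retold briefly. The forecaster reasoned that the amino group on C1 pushes electron density onto C7 and makes it the nucleophilic end. It reasoned that the attacked atom is the oxygen and not the central carbon of the isocyanate, so that the closure would run against the natural polarity of that group. The forecaster pictured the product as a cyclic carbene with a lone pair on C4, and it thought that this product would store considerable energy compared with the open reactant. On the look of the transition state, the forecaster argued that a strongly uphill closure should give a late one. It expected the isocyanate to be bent away from linearity there, and it expected the new bond to be well contracted but still longer than the final single bond. For the barrier, the forecaster concluded that an attack on oxygen against polarity, ending in a divalent carbon, should cost a lot.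

The saddle point and the energies are the RGD1 data set's: electronic energies at B3LYP-D3/TZVP in the gas phase, each side as the set optimised it. The set assigned the saddle point to this reaction with a trained classifier and reports no path followed from it at a DFT level. Bond orders (Wiberg, IAO basis) and IAO charges are ours, at B3LYP-D3(BJ)/def2-SVP on the set's geometries.

Geometry comes before energy in these notes. The optimised saddle point has the reacting atoms in a ring of five, with a C7-O8 distance of 1.98 Å at the transition state. On that distance: the forecast of 1.95 Å for C7-O8 came out 0.03 Å too short, which counts as a hit.

Next question: how much of a bond is that contact? The Wiberg analysis assigns a C7-O8 bond order of 0.46, and C7-O8 has made 48% of its change in bond order. The rest of the ring at the same picture shows a C4-O8 bond order of 1.74, an N9-C4 bond order of 1.41 and a C1-C7 bond order of 1.18. The remaining ring bond comes with a C1-N9 bond order of 1.33. The blind forecast that the transition state would be late does not hold: the transition state is central.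

Finally the energies. Between the two minima the calculation finds a reaction energy of 48.6 kcal/mol. For the way back there is a reverse barrier of 14.0 kcal/mol above the product. The forward closure has a barrier of 62.5 kcal/mol above the reactant. Set against that number, the blind forecast of 40.0 kcal/mol for the barrier came out 22.5 kcal/mol too low.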